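`[CH:1]1([CH2:3][CH2:6][O:7][CH2:2][CH2:4]1)[c:5]1oc2c(c1)c(C(=O)Nc1c(Cl)c[n+](cc1Cl)[O-])cnc2OC`

I start with the rings. A furan is fused to a pyridine along a shared edge. That pyridine carries a methoxy group and an amide. The amide nitrogen leads to another pyridine, oxidised at its ring nitrogen, with a chlorine on each side of the amide link. The furan carries a saturated ring through the bond C5-C1. Here is the molecule:

`[CH:1]1([CH2:3][CH2:6][O:7][CH2:2][CH2:4]1)[c:5]1oc2c(c1)c(C(=O)Nc1c(Cl)c[n+](cc1Cl)[O-])cnc2OC`

Now I read the moving part. The atoms C4, C2, O7, C6, C3 and C1 form that saturated ring. The chain closes through the bond C1-C4, and O7 sits opposite C1. The step is a tetrahydropyran ring passing out of its chair. I treat the fused rings and the amide as the setting. Geometries and energies are those of a neural network potential, OrbMol v2.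

The forecaster saw a saturated, almost unstrained ring and reasoned that leaving the chair would cost mostly torsion. It weighed the shorter carbon-oxygen bonds against their smaller torsional penalty and took the ring to behave much like cyclohexane, with a similar or slightly lower half-chair barrier. The furan on C1 looked slim to it, sitting equatorial on the carbon opposite O7, with no axial hydrogens to meet it. In the twist-boat that group could stay pseudo-equatorial and turn about C1-C5, so the forecaster allowed it only a minor extra cost from contacts with ring hydrogens. The fused pyridine, the amide and the chlorinated pyridine oxide lay far away and counted as spectators, and long-range electrostatics seemed negligible. With no hydrogen-bond donor near O7, nothing in the gas phase seemed able to favour the twist form. It committed to a route through a half-chair-like geometry, with the twist-boat ending up clearly above the chair.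

Now I turn to the calculation. The potential aims to copy ωB97M-V in def2-TZVPD. The chair is the one in which C5 on C1 is equatorial. A chair stands at the start and a twist-boat at the end. The ring's puckering amplitude reads 0.59 Å at the transition state, against 0.57 Å in the chair and 0.78 Å in the twist-boat. Values are gas-phase electronic energy, counted from the starting minimum. I get a barrier of 10.6 kcal/mol. One initial conformer underlies the barrier. The second minimum sits 5.1 kcal/mol above the first. I also write down 5.5 kcal/mol for the reverse step. On the barrier the forecaster offered 10.5 kcal/mol, which is 0.1 kcal/mol too low. On the end minus the start the forecaster named 5.8 kcal/mol, which is 0.7 kcal/mol too high. The opposite chair lies beyond this step and was left out.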